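The bonds that have to be made and broken can be read from the reaction `O=[C:6]([CH:8]=[N+:5]=[N-:2])[CH2:1]COc1ccccc1>>[N:2]#[N:5].O=[C:6]=[CH:8][CH2:1]COc1ccccc1`. C1-C8 forms. C1-C6 breaks. C8-N5 breaks. The reactant `[N-:2]=[N+:5]=[CH:8][C:6](=O)[CH2:1]COc1ccccc1` is an open-chain diazo ketone. The products are dinitrogen, `[N:2]#[N:5]`, and the ketene `O=[C:6]=[CH:8][CH2:1]COc1ccccc1`. The step drawn here, read from left to right, is a Wolff rearrangement. The diazo group of the reactant is a chain of three atoms, C8, N5 and N2, with the formal positive charge on N5 and the formal negative charge on N2. C8 carries one hydrogen and is bonded to the carbonyl carbon C6. C6 bears no hydrogen; its three neighbours are the carbonyl oxygen, C8 and C1. C1 is a methylene carbon, and from it the chain runs on through a further methylene group to an ether oxygen and a phenyl ring of six carbons. Three carbons and two nitrogens are the reacting atoms: C1, C6, C8, N5 and N2. Between the two ends of the step, C1 leaves C6 and attaches to C8, so the chain with its phenoxy end moves by one carbon, from the carbonyl carbon to the diazo carbon. C8-N5 breaks, and N5 and N2 leave as a neutral molecule. N5-N2 is drawn as a double bond in the diazo group and as a triple bond in dinitrogen. C6-C8, a single bond as drawn in the reactant, rises to a double bond. C6 keeps its oxygen and stands in the ketene as the central carbon, with a double bond to the oxygen and a double bond to C8. C8 keeps its hydrogen and bears C1 in the ketene. C1 keeps its two hydrogens and its bond to the neighbouring methylene group. The ether oxygen and the phenyl ring stay as drawn at the end of the chain, and no ring forms or opens in this step. The reactant carries two opposite formal charges, and each of the two products carries none.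

Energies are electronic, at B3LYP-D3(BJ)/def2-SVP in the gas phase, counted from the minimum at the reactant end of the path; how far a bond has come means the share made of its change in Wiberg bond order between the path's two ends. The barrier comes to 43.9 kcal/mol, the reaction energy to -23.1 kcal/mol. The saddle point has C1-C8 at 2.22 Å (bond order 0.18), C1-C6 at 1.59 Å (bond order 0.80) and C8-N5 at 2.20 Å (bond order 0.21). At the saddle point the three forming and breaking bonds have come 40% of their way on the mean; its class, 90 steps computed alike, has a median of 40%, with eight of ten from 39% to 41%: this step lies at that median. These steps split at their median reaction energy, -23.2 kcal/mol: the more downhill half has its saddle points at a median of 40%, the other half at 40%: within a point of each other: in this class the two halves do not part; this step is of the less downhill half. Three classes computed alike, in the order of their median reaction energies, each with that median and with the median of how far the bonds have come at its saddle points: a 1,3-dipolar cycloaddition of a sulfine (a thiocarbonyl oxide) to an alkyne, 405 steps: -57.5 kcal/mol, 30%; this step's class, 90 steps: -23.2 kcal/mol, 40%; a retro-hetero-Diels-Alder loss of carbon dioxide from a 3,6-dihydro-2-pyranone to a diene, 409 steps: -0.4 kcal/mol, 53%. Eight of ten or more of the steps of this step's class keep within one point of its median; allow for as much on a next step of the class. With the geometries unchanged, a better level, ωB97M-V/def2-TZVP, gives this step a barrier of 33.8 kcal/mol and a reaction energy of -33.6 kcal/mol. At ωB97M-V/def2-TZVP the median reaction energy for this step's class would be about -33 kcal/mol in place of -23.2 kcal/mol. At ωB97M-V/def2-TZVP the median reaction energy for the 1,3-dipolar cycloaddition of a sulfine to an alkyne would be about -50 kcal/mol in place of -57.5 kcal/mol.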